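Student: Can you take me through this sulfur ring, atom by atom, and tell me what comes out of it?

Tutor: Start with the groups around the reacting atoms in the drawing: `O=[S@@:6]1[CH2:5][CH:8]=[CH:9][C@H:7](Cc2ccccc2)[O:1]1>>O=[S:6]=[O:1].c1ccc(C/[CH:7]=[CH:9]\[CH:8]=[CH2:5])cc1`. As drawn, from left to right, this step is a retro-hetero-Diels-Alder loss of sulfur dioxide from a sultine to a diene. On the left stands one molecule, a six-membered ring of S6, C5, C8, C9, C7 and O1. S6 carries an exocyclic oxygen besides its ring bonds to O1 and C5, and it is a stereocentre. C5 is a methylene group between S6 and C8. C7 is the second stereocentre: it carries a hydrogen and a benzyl group, and it is bonded to O1 and C9. C8 and C9 each carry one hydrogen and share the ring's double bond. On the right stand two molecules. One is sulfur dioxide, made up of S6, O1 and the exocyclic oxygen. The other is an open-chain diene with C5 as its terminal methylene group and the benzyl group on C7, drawn cis to C8 across the C9-C7 double bond. Two bonds break: C5-S6 and C7-O1. No bond between new partners forms. C5-C8 rises to a double bond, as do C9-C7 and O1-S6, and C8-C9 drops to a single bond.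

The two levels differ in how the energy is computed, not in the structures: the geometries are those of B3LYP-D3(BJ)/def2-SVP; each reaction energy is taken between the separate, relaxed molecules of the two sides; the comparison is of electronic energies in the gas phase. The reaction energy of this step is 13.4 kcal/mol at M06-2X/def2-TZVP, 11.4 kcal/mol at ωB97M-V/def2-TZVP: a shift of -2.0 kcal/mol. For this class (326 counted steps), shifts run from -2.5 kcal/mol to -1.1 kcal/mol in eight cases of ten, with a median of -2.0 kcal/mol; this step, one of those counted, lies inside that span. On a further step of the class, take 2.0 kcal/mol off its reaction energy at M06-2X/def2-TZVP to estimate the one at ωB97M-V/def2-TZVP, allowing 0.9 kcal/mol (how far that span reaches from its median); what the margin covers is the shift's spread among the counted steps, not the error of either level. Worked on this step, 13.4 kcal/mol less 2.0 kcal/mol makes 11.4 kcal/mol: the value at ωB97M-V/def2-TZVP, to the tenth.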